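Look with me at the groups on the reacting atoms of this step, `COc1ccc([CH2:2][C:3]Cl)cc1>>COc1ccc(/[CH:2]=[CH:3]/Cl)cc1`. As drawn, from left to right, this step is a 1,2-shift of hydrogen in a singlet carbene. What sits on C3 in the reactant? You find a chlorine and C2, and those are its two neighbours: C3 is the carbene carbon. And what sits on C2? You find an aromatic ring, two hydrogens, one of them H2, and C3. The ring carries a methoxy group at the ring carbon opposite the one bonded to C2. C2 is therefore a methylene carbon standing between the ring and the carbene carbon. What is the molecule on the right? It is an alkene, with the methoxy-bearing ring on one end and chlorine on the other. Which bond is new on that side, and which is gone? C3-H2 forms and C2-H2 breaks: H2 passes from C2 to C3. C2-C3 rises to a double bond. Each alkene carbon carries one hydrogen: on C3 that is H2, and on C2 it is the other hydrogen of the original pair. How is the product drawn about the double bond? You see it drawn trans, with the ring on C2 and the chlorine on C3 on opposite sides.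

Both levels are run on one set of geometries, from B3LYP-D3(BJ)/def2-SVP; a reaction energy is the difference between the reactant and the product, each at its lowest located minimum; the comparison is of electronic energies in the gas phase. For this step the calculation gives a reaction energy of -64.5 kcal/mol at B3LYP-D3(BJ)/def2-SVP and of -60.3 kcal/mol at ωB97M-V/def2-TZVP: the reaction energy shifts by +4.2 kcal/mol. For this class (117 counted steps), the shift has a median of +3.7 kcal/mol, eight of ten from +2.6 kcal/mol to +5.4 kcal/mol; this step is among those counted and lies inside that span. On a further step of the class, add 3.7 kcal/mol to its reaction energy at B3LYP-D3(BJ)/def2-SVP to estimate the one at ωB97M-V/def2-TZVP, give or take 1.7 kcal/mol (how far that span reaches from its median); what the margin covers is the shift's spread among the counted steps, not the error of either level. On this step: -64.5 kcal/mol plus 3.7 kcal/mol gives -60.8 kcal/mol; at ωB97M-V/def2-TZVP the calculation gives -60.3 kcal/mol, 0.5 kcal/mol away, inside the margin.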